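All four paths start from the same two molecules. One is `COC(=O)[N-:5][N+:8](C)=[CH2:7]`, the other `COC[CH:9]=[CH2:6]`. I read the first one. N8 stands in the middle of the dipole, with a positive formal charge and a methyl group. C7 is a methylene end, double-bonded to N8. N5 is the other end, with a negative formal charge and the methoxycarbonyl group. Now the second one. C6 is the bare methylene end of the alkene, and C9 carries the methoxymethyl group.

Some things are common to every path. Two bonds form, one at each end of the dipole. C7-N8 drops to a single bond. C6-C9 drops to a single bond. The product is a five-membered ring with two adjacent nitrogens.

Now the fork. The alkene can meet the dipole in two orientations. In one, C7 bonds to C6 and N5 bonds to C9: `COC(=O)[N-:5][N+:8](C)=[CH2:7].COC[CH:9]=[CH2:6]>>COC[C@@H:9]1[N:5](C(=O)OC)[N:8](C)[CH2:7][CH2:6]1`. The substituted carbon ends up on nitrogen. In the other, C7 bonds to C9 and N5 bonds to C6: `COC(=O)[N-:5][N+:8](C)=[CH2:7].COC[CH:9]=[CH2:6]>>COC[C@@H:9]1[CH2:7][N:8](C)[N:5](C(=O)OC)[CH2:6]1`. The substituted carbon ends up on carbon. Each orientation comes in an endo and an exo form, with the same bonds and a different name. That makes four paths. I have my questions. How far have the new bonds come at each transition state? How high is each barrier? Does the orientation matter for the barrier, or the endo and exo shape? I go through the paths one at a time.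

I take the exo substituted carbon at nitrogen path first. To judge how far a bond has come, I need a yardstick: bond orders are Wiberg bond orders in the IAO basis, at B3LYP-D3(BJ)/def2-SVP. The saddle point shows C7-C6 at 2.25 Å and N5-C9 at 2.30 Å at the transition state of the exo substituted carbon at nitrogen path. The two forming bonds have made 29% of their change in bond order on average. Now the energy. Here the level is ωB97M-V/def2-TZVP//B3LYP-D3(BJ)/def2-SVP in the gas phase, energies are told in electronic energy and a barrier is measured from the separated molecules, save where something else is named. For this saddle point I write down a 4.5 kcal/mol barrier in electronic energy above the separated molecules at ωB97M-V/def2-TZVP//B3LYP-D3(BJ)/def2-SVP in the gas phase on the exo substituted carbon at nitrogen path.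

I turn to the endo substituted carbon at nitrogen path. It forms the same two bonds. The optimised structure has C7-C6 at 2.21 Å and N5-C9 at 2.32 Å at the transition state of the endo substituted carbon at nitrogen path. The two forming bonds have made 31% of their change in bond order on average. I write down a 3.7 kcal/mol barrier in electronic energy above the separated molecules at ωB97M-V/def2-TZVP//B3LYP-D3(BJ)/def2-SVP in the gas phase on the endo substituted carbon at nitrogen path.

Now the other orientation, starting with the endo form. The endo substituted carbon at carbon path forms C7-C9 and N5-C6. Its saddle point has C7-C9 at 2.26 Å and N5-C6 at 2.22 Å at the transition state of the endo substituted carbon at carbon path. The two forming bonds have made 31% of their change in bond order on average. The calculation gives a 5.4 kcal/mol barrier in electronic energy above the separated molecules at ωB97M-V/def2-TZVP//B3LYP-D3(BJ)/def2-SVP in the gas phase on the endo substituted carbon at carbon path.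

One path remains. The exo substituted carbon at carbon path forms the same two bonds as its endo partner. Its saddle point has C7-C9 at 2.29 Å and N5-C6 at 2.24 Å at the transition state of the exo substituted carbon at carbon path. The two forming bonds have made 31% of their change in bond order on average. I note a 4.7 kcal/mol barrier in electronic energy above the separated molecules at ωB97M-V/def2-TZVP//B3LYP-D3(BJ)/def2-SVP in the gas phase on the exo substituted carbon at carbon path.

All four barriers are in hand, so I set them side by side. I begin with the two paths that put the substituted carbon on nitrogen. The barrier in electronic energy above the separated molecules at ωB97M-V/def2-TZVP//B3LYP-D3(BJ)/def2-SVP in the gas phase of the exo substituted carbon at nitrogen path and that of the endo substituted carbon at nitrogen path lie 0.8 kcal/mol apart, which counts as about the same. The endo substituted carbon at nitrogen path and the exo substituted carbon at nitrogen path lie too close to name a winner.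

Next, the two endo paths, one from each orientation. The barrier in electronic energy above the separated molecules at ωB97M-V/def2-TZVP//B3LYP-D3(BJ)/def2-SVP in the gas phase on the endo substituted carbon at nitrogen path, 3.7 kcal/mol, is lower than that on the endo substituted carbon at carbon path, 5.4 kcal/mol.

Then the two exo paths. The barrier in electronic energy above the separated molecules at ωB97M-V/def2-TZVP//B3LYP-D3(BJ)/def2-SVP in the gas phase on the exo substituted carbon at nitrogen path, 4.5 kcal/mol, and that on the exo substituted carbon at carbon path, 4.7 kcal/mol, are about the same.

One more pair, across both the orientation and the shape. The barrier in electronic energy above the separated molecules at ωB97M-V/def2-TZVP//B3LYP-D3(BJ)/def2-SVP in the gas phase of the exo substituted carbon at carbon path lies 1.1 kcal/mol above that of the endo substituted carbon at nitrogen path. Over all four paths I record a range of 1.7 kcal/mol between the lowest and the highest value of the barrier in electronic energy above the separated molecules at ωB97M-V/def2-TZVP//B3LYP-D3(BJ)/def2-SVP in the gas phase in the series.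

Now the transition states themselves. How evenly do the two new bonds form in each path? In rising order of the synchronicity at the transition state: the endo substituted carbon at nitrogen path, 0.84, and the exo substituted carbon at nitrogen path, 0.86, about the same; the endo substituted carbon at carbon path, 0.96, and the exo substituted carbon at carbon path, 0.96, about the same. I look again at the two paths with the substituted carbon on carbon. At the transition state of the endo substituted carbon at carbon path, C7-C9 and N5-C6 are about equally far along. C7-C9 and N5-C6 are about equally far along at the transition state of the exo substituted carbon at carbon path. And where on the path do the four saddle points stand? The transition state is early in all four paths.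

Last, the products. They are `COC[C@H]1CCN(C)N1C(=O)OC` from the one orientation and `COC[C@@H]1CN(C)N(C(=O)OC)C1` from the other. In rising order of the reaction energy in electronic energy between the separate, relaxed molecules of the two sides at ωB97M-V/def2-TZVP//B3LYP-D3(BJ)/def2-SVP in the gas phase: the exo substituted carbon at nitrogen path, -55.5 kcal/mol; the endo substituted carbon at nitrogen path, -54.4 kcal/mol, and the endo substituted carbon at carbon path, -53.8 kcal/mol, and the exo substituted carbon at carbon path, -53.8 kcal/mol, about the same.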